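We stand at the reactant end of the path, so let us take our time over the drawing and put the whole step on the board: `C/C(CC#N)=[C:1]1\[CH2:6][C:3](=O)[O:4]1>>CC(CC#N)=[C:1]=[O:4].O=[C:3]=[CH2:6]`. The reactant `C/C(CC#N)=[C:1]1\[CH2:6][C:3](=O)[O:4]1` holds a four-membered ring. Going round that ring, we meet C1, C6, C3 and O4, and O4 closes back onto C1. C3 carries the carbonyl oxygen, and C6 is a methylene group. Outside the ring, C1 has a double bond to a carbon that bears a methyl group and a cyanomethyl group.

The step drawn here, read from left to right, is a [2+2] cycloreversion of a 4-alkylidene beta-lactone to two ketenes.

Now we read across the arrow. Two bonds break, C6-C1 and C3-O4. O4 stays on C1, and that pair ends up in `CC(=[C:1]=[O:4])CC#N`, where O4-C1 rises to a double bond. C3 keeps its carbonyl oxygen and stays on C6, and that pair ends up in `[CH2:6]=[C:3]=O`, where C6-C3 rises to a double bond. The drawing tells us which bonds are lost. Where the transition state stands and how the two breaking bonds share out their change are still open, and for those we walk along the path from the reactant end.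

One convention for the heights: energies are given in electronic energy at B3LYP-D3(BJ)/def2-SVP in the gas phase, unless something else is named, and a barrier is counted from the minimum at the reactant end of the path. One convention for the bonds: the bond orders are of Wiberg's kind, in the IAO basis.

Let us look at the ring bonds C6-C1 and C3-O4: at 1% of the stretch of the path in which the bonds change the electronic energy at B3LYP-D3(BJ)/def2-SVP in the gas phase is 19.1 kcal/mol above the minimum at the reactant end of the path, with C6-C1 at 1.51 Å (bond order 0.98), C3-O4 at 1.44 Å (0.91).

Where does the transition state lie? The transition state lies at 54% of the stretch of the path in which the bonds change. The calculation gives a barrier in electronic energy above the minimum at the reactant end of the path at B3LYP-D3(BJ)/def2-SVP in the gas phase that comes to 48.6 kcal/mol. Beside it we write a barrier in electronic energy above the minimum at the reactant end of the path at ωB97M-V/def2-TZVP//B3LYP-D3(BJ)/def2-SVP in the gas phase that comes to 50.4 kcal/mol.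

How far have the two breaking bonds come at the transition state? The two breaking bonds have made 57% of their change in bond order at the transition state, on average: by that measure (under 40% early, over 60% late) it is central; where it lies on the way, in per cent of the stretch, is another measure.

And do C6-C1 and C3-O4 change together or one after the other? Along the path C6-C1 lags behind C3-O4. On the board we mark each bond: C3-O4 is half changed at 28% of the stretch of the path in which the bonds change, and C6-C1 is half changed at 69% of that stretch. The path runs in one stage.

We turn once more to C6-C1 and C3-O4: at 100% of the stretch of the path in which the bonds change the electronic energy at B3LYP-D3(BJ)/def2-SVP in the gas phase is 37.6 kcal/mol above the minimum at the reactant end of the path, with C6-C1 at 2.50 Å (bond order 0.09), C3-O4 at 2.86 Å (0.02).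

At 100% of that stretch the path is not yet at its end: the energy there lies 11.6 kcal/mol above the minimum at the product end of the path. For the step we write a 26.0 kcal/mol reaction energy in electronic energy between the minima at the two ends of the path at B3LYP-D3(BJ)/def2-SVP in the gas phase.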